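Study notes, one step. The forecaster could see the structures and which bonds change, plus the level and the medium; it could see no number from the calculation. The drawn reaction: `c1cc([N+:7]#[C-:2])co1.Cl[c:5]1[n:10][n:4][c:9](Cl)[n:11][n:1]1>>Cl[C@:5]12[C:2](=[N:7]c3ccoc3)[C@:9](Cl)([N:4]=[N:10]1)[N:11]=[N:1]2`. As drawn, from left to right, this step is a [4+1] cycloaddition of an isocyanide to a 1,2,4,5-tetrazine. Partner A is `[C-:2]#[N+:7]c1ccoc1`, which bears C2 and N7, and partner B is `Cl[c:5]1[n:10][n:4][c:9](Cl)[n:11][n:1]1`, which bears N1, N4, C5, C9, N10 and N11.

Reading the drawing first. Partner B is a six-membered ring of four nitrogens and two carbons, and each of those carbons bears a chlorine. Partner A has a five-membered oxygen ring attached through N7, and its terminal carbon is C2. The two new bonds are C2-C5 and C2-C9, and both end on C2. C5 and C9 stand across the ring from each other, so C2 bridges the ring and a bicycle results. In the product C2 is doubly bonded to N7, and N1-N11 and N4-N10 are drawn double.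

The forecaster reasoned that the ring of partner B would be strongly electron poor. It reasoned that the two chlorines would make C5 and C9 even more electrophilic. The forecaster pictured C2 as a nucleophile through its lone pair. It expected C2 to donate into a low-lying empty orbital of the ring, and it expected back-donation from the ring into the empty orbital on C2 to complete the second bond. The forecaster assumed the cost of the step would lie in giving up the stabilisation of the ring and in building the bicycle. It argued that forming the imine and the two azo units would offset part of that cost. From all this the forecaster inferred a value for the barrier. The forecaster judged C5 and C9 to be chemically equivalent. It expected a tilted approach, with C2 leaning toward C5 and a moderate difference between the two distances. The forecaster concluded that the transition state would be central, with both forming bonds still considerably longer than a normal single bond.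

On energies, here the level is ωB97M-V/def2-TZVP//B3LYP-D3(BJ)/def2-SVP in the gas phase, energies are told in electronic energy and a barrier is measured from the separated molecules, save where something else is named. The step as a whole comes to a reaction energy of -5.9 kcal/mol at ωB97M-V/def2-TZVP//B3LYP-D3(BJ)/def2-SVP in the gas phase, in electronic energy, between the separate, relaxed molecules of the two sides. On the orbitals of the two partners, the gap from the HOMO of partner B to the LUMO of partner A at B3LYP-D3(BJ)/def2-SVP, 6.4 eV, is larger than the gap from the HOMO of partner A to the LUMO of partner B at B3LYP-D3(BJ)/def2-SVP, 3.3 eV. The climb comes out as a 14.5 kcal/mol barrier at ωB97M-V/def2-TZVP//B3LYP-D3(BJ)/def2-SVP in the gas phase, in electronic energy, above the separated molecules. The blind forecast of 22.0 kcal/mol for the barrier in electronic energy above the separated molecules at ωB97M-V/def2-TZVP//B3LYP-D3(BJ)/def2-SVP in the gas phase lies 7.5 kcal/mol over the calculated value.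

Now the geometry of the saddle point. The optimised structure has a C2-C5 distance of 1.99 Å at the transition state. The forecast of 2.10 Å for C2-C5 is 0.11 Å longer than the calculated value and counts as a hit. The second new bond stands at a C2-C9 distance of 2.12 Å. The forecast of 2.35 Å for C2-C9 is 0.23 Å longer than the calculated value. The bicycle itself has a C2-C5 distance of 1.59 Å at the product end of the path and a C2-C9 distance of 1.57 Å. Along the path the bonds change in one stage.

Next, how far the bonds have come, and here by bond order is meant the Wiberg bond order in the IAO basis, by charge the IAO charge, at B3LYP-D3(BJ)/def2-SVP. The saddle point carries a C2-C5 bond order of 0.40 at the transition state and a C2-C9 bond order of 0.32. Inside the ring it has an N1-N11 bond order of 1.59, an N4-N10 bond order of 1.59 and a C5-N1 bond order of 1.19. C2-C5 has made 48% of its change in bond order, and C2-C9 has made 38% of its change in bond order. The two forming bonds have made 43% of their change in bond order on average. The blind forecast that the transition state would be central holds: the saddle point is central.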